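`O=c1o[cH:2][cH:3][cH:5][c:9]1F.COB(OC)[C:7]#[CH:6]>>COB(OC)[C:7]1=[CH:6][C@@H:2]2OC(=O)[C@@:9]1(F)[CH:5]=[CH:3]2`

`O=c1o[cH:2][cH:3][cH:5][c:9]1F.CC(C)(C)[C:7]#[CH:6]>>CC(C)(C)[C:7]1=[CH:6][C@@H:2]2OC(=O)[C@@:9]1(F)[CH:5]=[CH:3]2`

The two reactions drawn here belong to one class: read from left to right, each is a Diels-Alder reaction of a 2-pyrone with an alkyne.

In the dimethoxyboryl member and the tert-butyl member alike, the diene is one fluorinated pyrone: a six-membered ring of five carbons and one oxygen, with a carbonyl group on the carbon beside the ring oxygen. The ring oxygen is bonded to C2, and the ring runs on through C3 and C5 to C9, which carries the fluorine and is bonded to the carbonyl carbon. C2, C3 and C5 each carry one hydrogen. The partner in each member is a terminal alkyne, with C6 bearing hydrogen and C7 bearing a substituent. Two bonds form, C9-C7 and C2-C6, and no bond is drawn as breaking. In the same step C7-C6 drops to a double bond, C5-C3 rises to a double bond, and C3-C2 and C9-C5 each drop to a single bond. The one group that is changed stands on C7, an atom that gains a bond: in the dimethoxyboryl member C7 is bonded to a boron atom carrying two methoxy groups, and in the tert-butyl member to a quaternary carbon carrying three methyl groups. Each product is a bridged bicyclic lactone with C2 and C9 as bridgeheads, linked by three two-atom bridges: the ring oxygen with the carbonyl carbon, C3 with C5, and C6 with C7. The fluorine stays on C9, the varied group on C7.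

Each structure is the one optimised in the gas phase, and the solvent model is laid on it by a single point; for either member a barrier is the height above the separated molecules; the barriers are told in electronic energy, all of them at B3LYP-D3(BJ)/def2-SVP; gaps of 1.0 kcal/mol or less are left uncalled.

In the gas phase the barrier is 11.7 kcal/mol for the dimethoxyboryl member and 16.1 kcal/mol for the tert-butyl member; the dimethoxyboryl member's is the lower by 4.4 kcal/mol.

The dimethoxyboryl member's barrier stands at 12.8 kcal/mol and the tert-butyl member's at 16.8 kcal/mol in a conductor-like polarizable continuum model of toluene; between the two lies a gap of 4.0 kcal/mol, the dimethoxyboryl member being the lower.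

Between the gas phase and the conductor-like model of toluene the two barriers move by +1.1 kcal/mol (the dimethoxyboryl member) and +0.7 kcal/mol (the tert-butyl member); the tert-butyl member's barrier less the dimethoxyboryl member's makes a gap of +4.4 kcal/mol before the change and of +4.0 kcal/mol after, a move of 0.4 kcal/mol.

Taking the counted pairs of the class together, 533 pairs of 315 reactions, barriers move by 0.7 kcal/mol in the median, gaps by 0.2 kcal/mol, each taken without its sign; in eight of ten pairs the gap moves by 0.5 kcal/mol at most; of the 344 pairs whose gap is called in the gas phase, the order is kept in the conductor-like model of toluene by 320, turned round by none and too close to call for 24; the count holds this pair too.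

Turning to a further pair of the class, the gap in the gas phase carries over to the conductor-like model of toluene as it is, within 0.5 kcal/mol in eight cases of ten; the barriers themselves move at least twice as far: 0.7 kcal/mol in the median against 0.2 kcal/mol; none of these numbers says how accurate the continuum model is.

This pair's own move of the gap, 0.4 kcal/mol, lies within the 0.5 kcal/mol of eight in ten; and the order stands: the lower barrier is the dimethoxyboryl member's in the gas phase and in the conductor-like model of toluene.

How often such an estimate holds was counted on some computed cases of the class; for further cases it may hold less often.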